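A silyl group and a fluorine atom sit at the two ends of a short saturated chain in the reactant, `[SiH3:5][CH2:8][CH2:1][F:9]`. Si5 bears three hydrogens and is bonded to the methylene carbon C8. C8 is bonded to a second methylene carbon, C1, and C1 bears F9. Beyond these chain bonds, each of the two carbons carries two hydrogens and nothing else, and F9 has C1 as its sole neighbour. The drawn molecule has no ring, no multiple bond and no formal charge, and Si5 and F9 are joined only through the two carbons. The reaction as drawn is `[SiH3:5][CH2:8][CH2:1][F:9]>>[SiH3:5][F:9].[CH2:8]=[CH2:1]`. As drawn, from left to right, this step is a four-centre beta-elimination of a 2-substituted ethylsilane.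

Four atoms are involved in the change: Si5, C8, C1 and F9. Two bonds break, Si5-C8 and C1-F9, so the chain loses both of its end groups and the silicon loses its only bond to carbon. One bond forms, Si5-F9, between two atoms that share no direct bond in the reactant. C8-C1 rises to a double bond in the same step. The reaction takes one molecule to two. What is new in `[F:9][SiH3:5]` is the bond from Si5 to F9, which stands beside the three hydrogens on silicon. What is new in `[CH2:8]=[CH2:1]` is the double bond, and C8 and C1 now each bear two hydrogens and that double bond alone.

Electronic energies in the gas phase, barriers from the reactant at its lowest located minimum; both levels on geometries from B3LYP-D3(BJ)/def2-SVP. This step's barrier reads 36.6 kcal/mol at M06-2X/def2-TZVP and 33.3 kcal/mol at ωB97M-V/def2-TZVP, a move by -3.3 kcal/mol. Over 68 steps of the class, computed alike, that change has a median of -0.7 kcal/mol; its middle eight tenths run from -1.2 kcal/mol to -0.3 kcal/mol: this step lies under the lower end of that span. For a next step of this class computed alike: add the class's median to the barrier at M06-2X/def2-TZVP and allow for 0.5 kcal/mol: in eight of ten or more of these steps the sum lay that near the barrier at ωB97M-V/def2-TZVP. For this step the sum is 35.9 kcal/mol and the barrier at ωB97M-V/def2-TZVP 33.3 kcal/mol: 2.6 kcal/mol apart, outside the allowance; with nothing added the two barriers lie 3.3 kcal/mol apart; this step is itself among the 68 steps counted.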